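`COC[C:2](C1CCC1)=[O+:6][BH3-:9]`

Bonds to keep track of: H9-C2 has to be made and B9-H9 has to be broken in `COC[C:2](C1CCC1)=[O+:6][BH3-:9]>>COC[C@@H:2](C1CCC1)[O:6][BH2:9]`. Start with the left side. C2 is the carbonyl carbon, double-bonded to O6 and carrying two carbon groups. One is a methoxymethyl chain. The other is a cyclobutyl group, a four-membered carbon ring. O6 has a second neighbour, B9, which holds three hydrogens, and H9 is one of those three. As drawn, O6 carries a formal plus and B9 a formal minus. The hydrogen to be transferred already belongs to the same molecule as C2: the chain of atoms runs H9, B9, O6, C2. One species goes in and one comes out, so no second partner has to arrive.

Now the right side. C2 holds the former H9, O6, the methoxymethyl chain and the cyclobutyl group. Those are four different neighbours, so C2 is a stereocentre, and the product is drawn with one configuration at it. C2-O6 drops to a single bond. B9 keeps O6 and its two other hydrogens, which gives it three neighbours where the left side has four. O6 and B9 are both drawn neutral on the right, so the two formal charges of the left side are gone. The methoxymethyl chain and the cyclobutyl ring carry no labels in the reaction, and none of their bonds is on the list of changes. So the whole step is one hydrogen passing from boron to carbon while the carbon-oxygen double bond gives way to a single bond. How high is the saddle point for that transfer?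

No structure was relaxed in a solvent: each number there rests on single points at the gas-phase geometries and is set against the gas phase; energies are electronic, at B3LYP-D3(BJ)/def2-SVP, the barrier counted from the minimum at the reactant end of the path; 0.5 kcal/mol or less counts as about the same. The calculation gives a barrier of 12.6 kcal/mol in the gas phase for H9 passing from B9 to C2. The conductor-like model raises the barrier by 2.7 kcal/mol in acetonitrile and raises it by 1.5 kcal/mol in toluene. SMD raises the barrier by 3.3 kcal/mol in acetonitrile and raises it by 1.4 kcal/mol in toluene. Between the conductor-like model and SMD the barrier differs most for acetonitrile: by 0.6 kcal/mol, SMD's being the higher. The charges are IAO charges. The named atoms are the carbonyl carbon C2, its oxygen O6, the boron B9 and the hydrogen H9: H9-C2 forms, B9-H9 breaks and C2-O6 drops to a single bond. Signs aside, the named atoms bear 0.14 e more charge at the transition state than at the reactant end of the path. In every 100 steps computed alike whose named atoms bear over 0.10 e more charge, signs aside, at the transition state, acetonitrile in the conductor-like model lowers the barrier in 62, raises it in 17 and leaves it about the same in 21: this step belongs to the 17 with the higher barrier; in SMD acetonitrile raises this step's barrier.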